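`CC(C)(C)[C@@H:1](C)[C:9](=O)[N:7]=[N+:4]=[N-:6]`

In the structures as drawn, C1 bears a tert-butyl group, a methyl group and a hydrogen, and its remaining bond runs to the carbonyl carbon C9, which is bonded in turn to the azide chain of N7, N4 and N6: `CC(C)(C)[C@@H:1](C)[C:9](=O)[N:7]=[N+:4]=[N-:6]>>CC(C)(C)[C@@H:1](C)[N:7]=[C:9]=O.[N:4]#[N:6]`. As drawn, from left to right, this step is a Curtius rearrangement.

The left side is one molecule, the acyl azide `C[C@@H:1]([C:9](=O)[N:7]=[N+:4]=[N-:6])C(C)(C)C`. In it, C9 is bonded to C1, doubly to its oxygen and singly to N7. N7 is doubly bonded to N4, which bears a formal positive charge, and N4 is doubly bonded to N6, which bears a formal negative charge. The right side is two molecules, the isocyanate `C[C@@H:1]([N:7]=[C:9]=O)C(C)(C)C` and dinitrogen `[N:4]#[N:6]`, neither with any formal charge. In the isocyanate, N7 is bonded to C1, and C9 stands between N7 and the oxygen. The new bond is C1-N7: C1 passes from C9 to N7. Two bonds are gone, C1-C9 and N7-N4. C9-N7 rises to a double bond. N4 and N6 are the two atoms of dinitrogen, joined by a triple bond on the product side.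

By reaction energy is meant the difference between the separate, relaxed molecules of the two sides; electronic energies in the gas phase are used throughout; the two levels differ in how the energy is computed, not in the structures: the geometries are those of B3LYP-D3(BJ)/def2-SVP. For this step the calculation gives a reaction energy of -45.7 kcal/mol at B3LYP-D3(BJ)/def2-SVP and of -54.8 kcal/mol at ωB97M-V/def2-TZVP: the reaction energy shifts by -9.1 kcal/mol. Over 224 counted steps of this class, the same change of level shifts the reaction energy by -9.1 kcal/mol in the median, by -9.6 kcal/mol to -8.6 kcal/mol in eight of ten; this step, one of those counted, lies inside that span. With a further step of this class in hand, the estimate of the reaction energy at ωB97M-V/def2-TZVP is the value at B3LYP-D3(BJ)/def2-SVP less 9.1 kcal/mol, usually to within 0.5 kcal/mol, as far as that span reaches from the median; the margin tells how well the one level can stand in for the other in this class, not how accurate either is. Worked on this step, -45.7 kcal/mol less 9.1 kcal/mol makes -54.8 kcal/mol: the value at ωB97M-V/def2-TZVP, to the tenth.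

How often such an estimate holds was counted on some computed cases of the class; for further cases it may hold less often.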